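`N#CC/[CH:5]=[CH:2]/[CH2:6][B:4](Cl)Cl>>N#CC[C@H:5]([CH:2]=[CH2:6])[B:4](Cl)Cl`

`C/[CH:5]=[CH:2]/[CH2:6][B:4](Cl)Cl>>C[C@@H:5]([CH:2]=[CH2:6])[B:4](Cl)Cl`

The two reactions shown share their class: either one, taken from left to right as drawn, is a 1,3-borotropic shift of an allylboron compound.

Both reactions share a chain of three carbon atoms, C6, C2 and C5, and a boron atom, B4, that carries two chlorine atoms. On the left-hand side of each reaction, B4 stands on the methylene carbon C6, and C2 and C5 are joined by a double bond. On the right-hand side, B4 stands on C5, and C2 and C6 make up a terminal vinyl group. The right-hand side has the bond B4-C5, which is absent on the left, and B4-C6 is gone. C6-C2 rises to a double bond, and C2-C5 drops to a single bond. The one group that is changed sits on C5: a cyanomethyl group in the cyanomethyl member, a methyl group in the methyl member. On both sides of each reaction this group is bonded directly to C5, an atom whose bonds change. In the cyanomethyl member, one methylene carbon separates the cyano group from C5.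

Structures are not part of the comparison: reactants and products are those optimised at B3LYP-D3(BJ)/def2-SVP for both levels; for both members the reaction energy is taken between the reactant and the product, each at its lowest located minimum, right-hand side less left-hand side; reaction energies are ranked with their signs, the more negative being the lower, and not ranked at 1.0 kcal/mol or less apart; what is compared throughout is the electronic reaction energy in the gas phase.

The cyanomethyl member has a reaction energy of 1.7 kcal/mol at B3LYP-D3(BJ)/def2-SVP, the methyl member one of 3.2 kcal/mol, so that the cyanomethyl member lies 1.5 kcal/mol lower.

The reaction energies at ωB97M-V/def2-TZVP are 2.2 kcal/mol (the cyanomethyl member) and 2.8 kcal/mol (the methyl member); the two differ by 0.6 kcal/mol: too close to call.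

Subtracting the cyanomethyl member's reaction energy from the methyl member's gives the energy of a formal exchange: the methyl member's reaction forwards, the cyanomethyl member's backwards.

From B3LYP-D3(BJ)/def2-SVP to ωB97M-V/def2-TZVP, +0.5 kcal/mol is the shift of the cyanomethyl member's reaction energy and -0.4 kcal/mol that of the methyl member's; the difference reads +1.5 kcal/mol at B3LYP-D3(BJ)/def2-SVP and +0.6 kcal/mol at ωB97M-V/def2-TZVP and so changes by 0.9 kcal/mol.

From 95 reactions of this class 130 pairs were formed and counted: signs aside, the median is 0.8 kcal/mol for a reaction energy's shift and 1.4 kcal/mol for a difference's change, and 2.2 kcal/mol bounds the change in eight pairs out of ten; a lower member is named at B3LYP-D3(BJ)/def2-SVP in 105 pairs; at ωB97M-V/def2-TZVP that member stays lower in 97, gives way in none, and the call is too close in 8; this pair was itself counted for the class.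

For a pair of the class that was not counted, carry the difference at B3LYP-D3(BJ)/def2-SVP over unchanged; eight times out of ten the difference at ωB97M-V/def2-TZVP lies within 2.2 kcal/mol of that; the lower member stays the lower in 97 of 105 pairs that can be ranked; here the difference is no steadier than a single reaction energy, whose median shift is 0.8 kcal/mol against 1.4 kcal/mol; the accuracy of either level is not what these counts test.

This pair: a change of 0.9 kcal/mol in the difference, within the 2.2 kcal/mol that covers eight pairs in ten; and a ranking is possible at B3LYP-D3(BJ)/def2-SVP (the cyanomethyl member lower) but not at ωB97M-V/def2-TZVP.

How often such an estimate holds was counted on some computed cases of the class; for further cases it may hold less often.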